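The bonds to be made and broken are named by the atom labels of the reaction as drawn: `C/[N:2]=[C:8](\C)[O:5][C:7](=O)c1cccnc1>>C[N:2]([C:8](C)=[O:5])[C:7](=O)c1cccnc1`.

The step drawn here, read from left to right, is a Mumm rearrangement.

The reactant is a molecule built around the open-chain four-atom sequence N2, C8, O5, C7. N2 carries a methyl group and is double-bonded to C8. C8 carries a further methyl group and is single-bonded to O5, which links it to C7. C7 is a carbonyl carbon, and its remaining bond goes to a six-membered pyridine ring, at the ring carbon two bonds away from the ring nitrogen. The product is an isomer of the reactant, an imide in which N2 bears the methyl group and two carbonyl carbons, C8 and C7. On the product side, N2-C7 is the new bond and O5-C7 is gone: C7 passes from O5 to N2. C8-O5 rises to a double bond, and O5 is now the oxygen of an acetyl group on N2. C8-N2 drops to a single bond. No hydrogen sits on N2, O5, C7 or C8 on either side of the step.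

The energies are electronic, in the gas phase; each reaction energy is taken between the reactant and the product, each at its lowest located minimum; the geometries come from B3LYP-D3(BJ)/def2-SVP and stay the same at both levels. This step's reaction energy is -13.6 kcal/mol at B3LYP/def2-SVP and -16.1 kcal/mol at B3LYP-D3(BJ)/def2-SVP; that is a shift of -2.5 kcal/mol. In this class, with 147 steps counted, shifts run from -3.3 kcal/mol to -1.1 kcal/mol in eight cases of ten, with a median of -2.5 kcal/mol; this step is among those counted and lies inside that span. On a further step of the class, the reaction energy at B3LYP-D3(BJ)/def2-SVP is estimated as the one at B3LYP/def2-SVP less 2.5 kcal/mol, usually to within 1.4 kcal/mol, as far as that span reaches from the median; what the margin covers is the shift's spread among the counted steps, not the error of either level. Worked on this step, -13.6 kcal/mol less 2.5 kcal/mol makes -16.1 kcal/mol: the value at B3LYP-D3(BJ)/def2-SVP, to the tenth.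

How often such an estimate holds was counted on some computed cases of the class; for further cases it may hold less often.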